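`C[Si](C)(C)O[C:6]1=[CH:4][C@@H:3](C)[S:2](=O)(=O)[CH2:9]1>>C[Si](C)(C)O[C:6](/[CH:4]=[CH:3]/C)=[CH2:9].O=[S:2]=O`

`C[C@H:3]1[CH:4]=[C:6](c2ccc(C#N)cc2)[CH2:9][S:2]1(=O)=O>>C/[CH:3]=[CH:4]/[C:6](c1ccc(C#N)cc1)=[CH2:9].O=[S:2]=O`

As drawn, from left to right, either reaction is a cheletropic loss of sulfur dioxide from a 3-sulfolene to a diene.

Same in both the trimethylsiloxy member and the 4-cyanophenyl member: the ring and what happens to it. Each reactant is a five-membered ring of one sulfur and four carbons, with two oxygens doubly bonded to the sulfur. Going round: S2, C3, C4, C6, C9, back to S2. C3 bears a methyl group and one hydrogen, C4 bears one hydrogen and is doubly bonded to C6, and C9 is a methylene. Two bonds break, C3-S2 and C9-S2, so S2 leaves the ring with both its oxygens. As drawn, no bond forms between atoms that were apart. Among the carbons, C3-C4 rises to a double bond, C6-C9 rises to a double bond, and C4-C6 drops to a single bond.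

The one change sits on C6. In the trimethylsiloxy member, C6 carries a trimethylsiloxy group, attached through its oxygen. In the 4-cyanophenyl member, C6 carries a benzene ring attached directly through carbon, with the cyano group at the opposite ring position. C6 has no bond to S2, but it is next to C9, which does. The products are sulfur dioxide in both cases and an open-chain diene, with the methyl group on C3, the member's own group on C6, and C9 as the methylene end.

Either member's barrier starts from the reactant at its lowest located minimum; no lower barrier is named where the two lie within 1.0 kcal/mol; the geometries come from B3LYP-D3(BJ)/def2-SVP for both levels; electronic energy and the gas phase apply to every barrier here. At B3LYP-D3(BJ)/def2-SVP, the trimethylsiloxy member has a barrier of 15.1 kcal/mol and the 4-cyanophenyl member one of 19.0 kcal/mol; the gap is 3.9 kcal/mol, and the lower barrier is the trimethylsiloxy member's. At ωB97M-V/def2-TZVP the calculation gives 29.4 kcal/mol for the trimethylsiloxy member and 32.1 kcal/mol for the 4-cyanophenyl member; the gap is 2.7 kcal/mol, and the lower barrier is the trimethylsiloxy member's. With the change of level the trimethylsiloxy member's barrier moves by +14.3 kcal/mol and the 4-cyanophenyl member's by +13.1 kcal/mol; the gap, the 4-cyanophenyl member's barrier less the trimethylsiloxy member's, goes from +3.9 kcal/mol to +2.7 kcal/mol: a move of 1.2 kcal/mol. Among 438 counted pairs that 294 reactions of the class form, a gap moves by 0.6 kcal/mol in the median where a barrier moves by 13.9 kcal/mol (sizes alone), and by 1.2 kcal/mol or less in eight pairs of ten; where the gap is called at B3LYP-D3(BJ)/def2-SVP, in 266 pairs, the order holds at ωB97M-V/def2-TZVP in 229, turns in none and is too close to call in 37; the count takes in this pair too. Should a further pair of this class come up, the gap at ωB97M-V/def2-TZVP is usually found within 1.2 kcal/mol of the gap at B3LYP-D3(BJ)/def2-SVP; a barrier by itself moves by 13.9 kcal/mol in the median, at least twice as far as a gap (0.6 kcal/mol); these numbers leave aside how near either level comes to the truth. Here the gap moves by 1.2 kcal/mol, which is within the allowance of 1.2 kcal/mol; the trimethylsiloxy member has the lower barrier at B3LYP-D3(BJ)/def2-SVP and at ωB97M-V/def2-TZVP alike: the order holds.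

How often such an estimate holds was counted on some computed cases of the class; for further cases it may hold less often.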